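`C[C:6]([CH:1]=[CH2:2])=[CH2:7].COC(=O)[C:5](Br)=[CH2:9]`

Six atoms make up the ring in which the bonds change at the transition state, which is exo and has the ester carbonyl group s-cis to the C5-C9 double bond: C1, C2, C5, C9, C7 and C6. Four of them belong to the diene, isoprene, `C[C:6]([CH:1]=[CH2:2])=[CH2:7]`. Its chain of four carbons runs C2, C1, C6, C7, with one double bond drawn at each end of the chain. C2 and C7 are the two methylene ends. C1, an inner carbon, carries one hydrogen, and C6, the other inner carbon, carries the methyl group. The remaining two atoms belong to the dienophile, `COC(=O)[C:5](Br)=[CH2:9]`, in which a double bond joins C5 to C9. C9 is a methylene end. C5 carries both substituents of this alkene: a bromine atom and a methyl ester group, the latter attached through its carbonyl carbon.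

C2-C5 forms, joining one end of the diene to the carbon that bears the bromine and the ester. C7-C9 forms, joining the other end of the diene to the methylene carbon of the alkene. C2-C1 drops to a single bond, as does C6-C7, and C5-C9 drops to a single bond as well. C1-C6 rises to a double bond.

The product, `COC(=O)[C@@:5]1(Br)[CH2:2][CH:1]=[C:6](C)[CH2:7][CH2:9]1`, is a cyclohexene, a six-membered carbon ring with one double bond. Read round the ring from C5, the atoms are C2, C1, C6, C7 and C9. C5 now holds the bromine atom, the methyl ester group and two ring neighbours, and it is drawn as a stereocentre with one configuration. The methyl group remains on C6, now an alkene carbon of the ring, and C1 is its alkene partner, with its one hydrogen. C2, C7 and C9 are ring methylene carbons. C5 and C6 stand opposite each other on the ring, with two ring atoms between them along each way round.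

This reaction's class has a card, which rests on 38 reactions of our own computing; each is, as drawn, a Diels-Alder reaction, and has a path that joins its two ends; all of them are computed here along the path that puts the dienophile's carbonyl, cyano or nitro group exo (away from the diene's inner carbons) and places the carbon that bears it 1,4 to the diene's substituted carbon on the new ring, and pair a 2-substituted open-chain diene with a 1,1-disubstituted alkene. A barrier counts from the separated molecules; all energies are electronic, at ωB97M-V/def2-TZVP//B3LYP-D3(BJ)/def2-SVP in the gas phase. The card's median barrier is 16.8 kcal/mol, and eight of ten of its barriers lie between 14.9 kcal/mol and 18.5 kcal/mol. Tried on its own members, each left out in turn, the median of the others misses the calculated barrier by 1.4 kcal/mol on the mean; 82% of these estimates lie within two kcal/mol. For this reaction the estimate, the median of the other members, is 16.6 kcal/mol. Its calculated barrier is 17.4 kcal/mol. This barrier lies inside the span in which eight of ten of the card's barriers lie. At 0.8 kcal/mol too low, the estimate's miss is smaller than the card's mean error of 1.4 kcal/mol. At the saddle point, C2-C5 measures 2.51 Å to 2.79 Å in eight of ten of the card's reactions, 2.62 Å by the card's estimate and 2.58 Å in the calculation; C7-C9 measures 1.99 Å to 2.09 Å in eight of ten of the card's reactions, 2.03 Å by the card's estimate and 2.04 Å in the calculation. The saddle point is early, judged by how far the bond changes have come.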